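Which bonds change when these two molecules combine, and what barrier does the calculation give for the step?

In `CC(=O)[N-:7][N+:6](C)=[CH2:9]` an acetyl group sits on N7, which carries the formal negative charge, and a methyl group sits on N6, which carries the formal positive charge. N6 is joined to N7 by a single bond and to C9 by a double bond, and C9 is a methylene end with two hydrogens and no other substituent. In `CO/[CH:1]=[CH:8]/C` a methoxy group sits on C1 and a methyl group on C8. Each of these two carbons bears one hydrogen, and the methoxy and methyl groups stand trans across the C8-C1 double bond. The reaction as drawn is `CC(=O)[N-:7][N+:6](C)=[CH2:9].CO/[CH:1]=[CH:8]/C>>CO[C@H:1]1[N:7](C(C)=O)[N:6](C)[CH2:9][C@@H:8]1C`. As drawn, from left to right, this step is a 1,3-dipolar cycloaddition of an azomethine imine to an alkene.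

The three-atom chain C9, N6, N7 reacts at its two ends, and the alkene reacts at C8 and C1. The methylene end meets the carbon that bears the methyl group: a new bond, C9-C8, forms. The nitrogen that bears the acetyl group meets the carbon that bears the methoxy group: a new bond, N7-C1, forms. C9-N6 drops to a single bond, and C8-C1 drops to a single bond. The transition state of this step has the endo shape. Endo and exo go by the alkene's methyl group here, and not by its ether group. The product, `CO[C@H:1]1[N:7](C(C)=O)[N:6](C)[CH2:9][C@@H:8]1C`, holds a new five-membered ring of C1, N7, N6, C9 and C8. Its formal charges are gone, and C1 and C8 are now stereocentres.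

Geometries from B3LYP-D3(BJ)/def2-SVP; on them electronic energies in the gas phase, barriers from the separated molecules. Between B3LYP-D3(BJ)/def2-SVP and ωB97M-V/def2-TZVP this step's barrier moves by +6.4 kcal/mol: from 7.1 kcal/mol to 13.5 kcal/mol. That move has a median of +5.7 kcal/mol in its class (95 steps computed alike) and runs from +5.0 kcal/mol to +7.1 kcal/mol in eight of ten: this step lies inside that span. In eight of ten or more of these steps the class's median, added to the barrier at B3LYP-D3(BJ)/def2-SVP, gave the barrier at ωB97M-V/def2-TZVP to within 1.4 kcal/mol: on a next step of the class computed alike allow for that much. For this step the sum is 12.8 kcal/mol and the barrier at ωB97M-V/def2-TZVP 13.5 kcal/mol: 0.7 kcal/mol apart, within the allowance; taken as it is, the barrier at B3LYP-D3(BJ)/def2-SVP misses that at ωB97M-V/def2-TZVP by 6.4 kcal/mol; this step is itself among the 95 steps counted.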